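In `NC1OC1[CH2:9][OH:4]>>NC1OC1[CH:9]=[O:4].[H][H]`, the bond H4-H9 has to be made, and the bonds C9-H9 and O4-H4 have to be broken. The steps classed with this one are steps that start from one molecule, taken from two public data sets and computed anew; they share one pattern of bonds with it: a hydrogen-hydrogen bond forms, a carbon-hydrogen bond breaks, a hydrogen-oxygen bond breaks and a carbon-oxygen single bond becomes a double bond. In the steps of one class the same bonds change and the same ones share an atom; the members have at most 9 non-hydrogen atoms. The reactant `NC1OC1[CH2:9][OH:4]` is an epoxide: a three-membered ring of two carbon atoms and one oxygen atom, with a substituent on each ring carbon. One ring carbon bears an amino group and a hydrogen. The other bears a hydrogen and a hydroxymethyl group, whose carbon is C9. C9 is bonded to that ring carbon, to O4, to H9 and to a second hydrogen that carries no label, and O4 bears H4 as its hydroxyl hydrogen. H9 and H4 therefore stand on adjacent atoms, linked through C9-O4. No atom of the reactant carries a formal charge. H9 and H4 leave C9 and O4, and the new H4-H9 bond gives the dihydrogen molecule `[H][H]`. At the saddle point the reacting atoms C9, O4, H4 and H9 form a ring of four atoms. What is new in the product `NC1OC1[CH:9]=[O:4]` is an aldehyde group on the epoxide ring: C9-O4 rises to a double bond, C9 now bears only the unnamed hydrogen, and O4 bears no hydrogen. Electronic energies in the gas phase, barriers from the minimum at the reactant end of the path; both levels on geometries from B3LYP-D3(BJ)/def2-SVP. From B3LYP/def2-SVP to B3LYP-D3(BJ)/def2-SVP this step's barrier goes from 92.4 kcal/mol to 92.2 kcal/mol: by -0.2 kcal/mol. Among the 106 steps of its class computed alike the median move is -0.5 kcal/mol; between -1.0 kcal/mol and -0.3 kcal/mol lie eight of ten: this step lies over the upper end of that span. The class's median move is small, -0.5 kcal/mol, so it is the allowance that counts; the barrier at B3LYP-D3(BJ)/def2-SVP of a next step computed alike is estimated by its barrier at B3LYP/def2-SVP with the class's median added, give or take 0.5 kcal/mol: in the class itself that held for eight of ten or more of the steps. If nothing is added, this step's barrier at B3LYP/def2-SVP is 0.2 kcal/mol off the one at B3LYP-D3(BJ)/def2-SVP; the sum with the median, 91.9 kcal/mol, is 0.3 kcal/mol off, within the allowance; on this step the median added makes the miss larger, not smaller; that allowance is the span's longer side from the median: a step can lie beyond the end nearer the median and within the allowance. The 106 steps counted include this step.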